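`O[c:11]1[nH]cn[cH:9]1>>O[C@@H:11]1NC=[N+]=[C-:9]1` is the first reaction, `N[O:4][C:2](=[O:7])[C:3](O)=[CH2:8]>>N[O:4][CH2:8][C:3](O)=[C:2]=[O:7]` the second reaction. How near to each other do the barriers lie, that of a hydrogen shifting from one ring carbon of a hydroxy-substituted imidazole to its neighbour and that of an aminooxy oxygen shifting from the carbonyl carbon to the methylene carbon of an open-chain ester, in electronic energy at one end of the series and in free energy at the other?

Before any figure is admitted, each drawing has to be read atom by atom. Start with the first reaction. Its reactant, `O[c:11]1[nH]cn[cH:9]1`, is a five-membered ring of three carbons and two nitrogens, an imidazole with a hydroxyl group on one carbon. C11 is the carbon that bears the hydroxyl group, and its ring neighbours are the nitrogen that carries a hydrogen and C9. C9 bears H9 and is joined on its other side to the ring nitrogen that carries no hydrogen. The third carbon lies between the two nitrogens and keeps its own hydrogen throughout. Count the bonds to hydrogen: one on the hydroxyl oxygen, one on nitrogen, one on the carbon between the nitrogens, and C9-H9, four by my count. C9-H9 breaks and C11-H9 forms. H9 leaves one carbon for the carbon next to it. C11-C9 drops to a single bond. At the transition state C9, H9 and C11 form a ring of three atoms. The product, `O[C@@H:11]1NC=[N+]=[C-:9]1`, keeps the five-membered ring. In it C11 carries four single bonds, to the hydroxyl oxygen, to the former H9, to the nitrogen with its hydrogen and to C9. C9 is left with a formal negative charge, and the nitrogen beside it has a formal positive charge and a double bond on either side. Neither charge was there at the start.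

Now the second reaction. Its reactant, `N[O:4][C:2](=[O:7])[C:3](O)=[CH2:8]`, is an open chain, an ester. C2 is the carbonyl carbon, doubly bonded to O7 and singly bonded to O4, and O4 in turn bears an amino group. C2 is also joined to C3, which bears a hydroxyl group and a double bond to the methylene carbon C8. The bonds to hydrogen are two on the amino nitrogen, one on the hydroxyl oxygen and two on C8, five by my count. C2-O4 breaks and C8-O4 forms. The aminooxy group leaves the carbonyl carbon and lands on the methylene carbon at the other end of the three-carbon chain. C3-C8 drops to a single bond and C2-C3 rises to a double bond. O4, C2, C3 and C8 form a ring of four atoms at the transition state, and O7 lies outside that ring. The product, `N[O:4][CH2:8][C:3](O)=[C:2]=[O:7]`, is a ketene: C3, C2 and O7 are strung together by two cumulated double bonds, C3 keeps its hydroxyl group, and C8 is now a saturated carbon between C3 and O4. All five hydrogens stay on the atoms that held them at the start.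

Set side by side, the drawings show likenesses. Each reactant bears a hydroxyl group on an unsaturated carbon, each holds nitrogen with hydrogen on it, and each reaction moves one atom or group from a carbon to another carbon of the same molecule. They show differences too. One reactant is a ring and the other a chain; the migrating atom is hydrogen in one and oxygen in the other; the shift joins neighbouring carbons in the ring and skips a carbon in the chain; formal charges appear in one product alone. Read off the drawings, one or more of the bonds that form or break in the first reaction end at a hydrogen atom, in the second reaction none does; both start from one molecule and end as one.

All barriers here stand at ωB97M-V/def2-TZVP on geometries from B3LYP-D3(BJ)/def2-SVP in the gas phase; each barrier is counted from the minimum at the reactant end of the path. Zero-point and thermal terms come from a frequency calculation at B3LYP-D3(BJ)/def2-SVP, at 298.15 K. The barrier of the first reaction, kind by kind, in kcal/mol: 76.1 (electronic energy), 72.9 (with zero-point energy), 72.8 (enthalpy), 73.0 (free energy, harmonic, 1 atm), 73.0 (free energy, low modes after Grimme, 1 M). For the second reaction, in kcal/mol: 75.1 in electronic energy, 73.0 with zero-point energy, 73.0 as an enthalpy, 73.2 as a free energy (harmonic, 1 atm), 73.1 as a free energy (low modes after Grimme, 1 M). From 1 atm to 1 M neither free-energy barrier moves: in each reaction one species becomes one saddle point. What is left of the last step once the standard state is set aside, 0.0 in the first reaction and -0.1 kcal/mol in the second, is the low modes' treatment after Grimme.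

Back to the opening question on the hydrogen shift in the ring and the oxygen shift in the chain: the two barriers lie within 1.0 kcal/mol of each other at both ends of the series, in electronic energy and in free energy (low modes after Grimme, 1 M). Counted for the imidazole and for the ester in turn, zero-point energy shifts the first reaction's barrier by -3.2 and the second reaction's by -2.1 kcal/mol; 1.1 kcal/mol lies between the two steps, and the lower one is the first reaction's. Recall the bonds to hydrogen counted off the drawings, and note that the first reaction has four modes above 2,500 cm-1 in the reactant and three at the saddle point; the second has five and five; in both the first count equals the number of bonds to hydrogen atoms. C9-H9 breaks in the imidazole; the modes above 2,500 cm-1 move the first reaction's barrier by -4.8 and the second's by -0.2 kcal/mol: the first reaction's part is the lower by 4.6 kcal/mol; all other modes together move the first's by +1.6 and the second's by -1.9 kcal/mol. One hydrogen travels in the imidazole, every hydrogen of the ester keeps its atom, and the zero-point step is the lower where a hydrogen is among the atoms whose bonds form or break, as in 79 of 100 pairs of this kind. The modes above 2,500 cm-1 are the stretches of the bonds to hydrogen; in the first reaction the hydrogen whose bond breaks has no such stretch at the saddle point, and that stretch's zero-point energy comes off the barrier. For the shift of H9 from C9 to C11, -3.2 kcal/mol is the first reaction's zero-point step; the 830 reactions from one molecule, where a hydrogen goes from carbon to carbon, have a median of -3.7, with the first tenth at -5.2 and the last at -2.7 kcal/mol: it lies between the two tenths. The ester's oxygen shift has its own company: among the 2,894 reactions from one molecule with no hydrogen among the atoms whose bonds form or break, whose changing bonds close a ring of four, the zero-point step has a median of -1.9 and its first and last tenth at -3.3 and -0.8 kcal/mol: the second reaction's, -2.1 kcal/mol, lies between these two tenths.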